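`COC(=O)[C:3](C#N)=[N+:9]=[N-:2].C1[CH:5]=[CH:7]1`

Two bonds have to be made, C3-C5 and N2-C7, and both can be read off this drawing: `COC(=O)[C:3](C#N)=[N+:9]=[N-:2].C1[CH:5]=[CH:7]1>>COC(=O)[C@:3]1(C#N)[N:9]=[N:2][C@@H:7]2C[C@H:5]12`. The step drawn here, read from left to right, is a 1,3-dipolar cycloaddition of a diazo compound to an alkene. No bond breaks outright. C3-N9 drops to a single bond, and C5-C7 drops to a single bond. On the left stands a methyl ester with a diazo carbon next to its carbonyl group. That carbon, C3, carries the ester group and the cyano group and is double-bonded to N9. N9 bears a formal plus charge and is double-bonded to the end nitrogen N2, which bears a formal minus charge. Its partner is cyclopropene, a three-membered ring in which the alkene carbons C5 and C7 each carry one hydrogen and are both joined to a methylene carbon. On the right stands a single neutral molecule with two rings that share the C5-C7 bond. The five-membered ring runs C3, N9, N2, C7, C5, with a double bond between N9 and N2. The three-membered ring consists of C5, C7 and the methylene carbon. In the product, C3 is bonded to the ester group, the cyano group, N9 and C5. The product is drawn with defined stereocentres at C3, C5 and C7. One set of geometries, optimised at B3LYP-D3(BJ)/def2-SVP, serves both levels; the comparison is of electronic energies in the gas phase; each reaction energy is taken between the separate, relaxed molecules of the two sides. This step's reaction energy is -41.9 kcal/mol at B3LYP/def2-SVP and -48.8 kcal/mol at B3LYP-D3(BJ)/def2-SVP: a shift of -6.9 kcal/mol. Over 719 counted steps of this class, the shift has a median of -7.8 kcal/mol, eight of ten from -9.7 kcal/mol to -6.3 kcal/mol; among those counted, this step lies inside that span. On a further step of the class, the class's rule gives that step's reaction energy at B3LYP-D3(BJ)/def2-SVP as the one at B3LYP/def2-SVP less 7.8 kcal/mol; 1.9 kcal/mol is the margin, that span's farthest reach from its median; the margin tells how well the one level can stand in for the other in this class, not how accurate either is. This step by the rule: -41.9 kcal/mol less 7.8 kcal/mol comes to -49.7 kcal/mol; the calculation at B3LYP-D3(BJ)/def2-SVP has -48.8 kcal/mol, 0.9 kcal/mol away, inside the margin.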